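The question: in `C1CC1[N+:3](=[CH2:2])[O-:6].C/[CH:4]=[N:8]/C>>C[C@H:4]1[O:6][N:3](C2CC2)[CH2:2][N:8]1C`, the new bonds C2-N8 and O6-C4 have to be made, while C2-N3 and N8-C4 each give up a double bond, so how high is the barrier of this step? The step drawn here, read from left to right, is a 1,3-dipolar cycloaddition of a nitrone to an imine. The nitrone `[CH2:2]=[N+:3]([O-:6])C1CC1` supplies three of the reacting atoms, in a chain that runs from the methylene carbon C2 through N3 to O6. C2 bears two hydrogens and is double-bonded to N3. N3 carries a formal positive charge and a cyclopropyl group, a three-membered carbon ring bonded to N3 through one of its carbons. O6 carries a formal negative charge and is bonded to N3 alone. The imine `C/[CH:4]=[N:8]/C` supplies the other two reacting atoms. Its C4 bears a methyl group and one hydrogen, its N8 bears a methyl group, and as drawn these two methyl groups stand on opposite sides of the double bond N8-C4. C2 joins N8 in the new bond C2-N8, and O6 joins C4 in the new bond O6-C4. C2-N3 drops to a single bond, and N8-C4 drops to a single bond. N3-O6 is drawn as a single bond on both sides of the arrow. The transition state in the calculation is endo, and at it the five reacting atoms C2, N3, O6, C4 and N8 form a ring. The product `C[C@H:4]1[O:6][N:3](C2CC2)[CH2:2][N:8]1C` holds one new five-membered ring, closed through C2-N8 and O6-C4 and free of formal charges; in it C4 is a stereocentre as drawn, bearing O6, N8, a methyl group and a hydrogen, and C2 is a methylene carbon between N3 and N8. The geometries come from B3LYP-D3(BJ)/def2-SVP; the barriers, electronic energies in the gas phase, count from the separated molecules. From B3LYP/def2-SVP to B3LYP-D3(BJ)/def2-SVP this step's barrier goes from 23.7 kcal/mol to 15.5 kcal/mol: by -8.2 kcal/mol. Among the 47 steps of its class computed alike the median move is -8.0 kcal/mol; between -8.9 kcal/mol and -6.7 kcal/mol lie eight of ten: this step lies inside that span. Add the class's median to a barrier at B3LYP/def2-SVP: in eight of ten or more of these steps the sum lay within 1.3 kcal/mol of the barrier at B3LYP-D3(BJ)/def2-SVP; on a next step of the class allow for as much. On this step itself 23.7 kcal/mol with the median added gives 15.7 kcal/mol, 0.2 kcal/mol from the 15.5 kcal/mol at B3LYP-D3(BJ)/def2-SVP: within that allowance; with nothing added the two barriers lie 8.2 kcal/mol apart; this step is itself among the 47 steps counted.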